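Start with what hangs on the ring in this reaction: `COC(OC)[C:2]1=[CH:6][C@@H:9](C)[N:7]=[N:4][CH2:3]1>>COC(OC)[C:2](/[CH:6]=[CH:9]\C)=[CH2:3].[N:7]#[N:4]`. C2 carries the dimethyl acetal group and sits next to the bare methylene C3. C9 carries the methyl group and is bonded to N7. Count the ring and you get six atoms. As drawn, from left to right, this step is a retro-Diels-Alder loss of dinitrogen from a 3,6-dihydropyridazine to a diene.

Which bonds have to change? C9-N7 and C3-N4 break. C6-C9 and C2-C3 rise to double bonds, C2-C6 drops to a single bond, and N4-N7 rises to a triple bond.

How high should the barrier be, judging from the structures? The forecaster expected both carbon-nitrogen bonds to stretch in concert in one pericyclic motion. It reasoned that the departing dinitrogen would be exceptionally stable. The forecaster judged that the transition state should come early along the coordinate. And how far down should the step go? The forecaster reasoned that the new triple bond and the conjugated diene would outweigh the bonds lost. It concluded that the step should be strongly exothermic.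

Before any number, you need the convention: barriers are counted from the reactant at its lowest located minimum; unless something else is named they are given in electronic energy, in the gas phase, at ωB97M-V/def2-TZVP//B3LYP-D3(BJ)/def2-SVP. So how high is the climb? The calculation finds a barrier of 18.2 kcal/mol in electronic energy above the reactant at its lowest located minimum at ωB97M-V/def2-TZVP//B3LYP-D3(BJ)/def2-SVP in the gas phase. The blind forecast of 28.0 kcal/mol for the barrier in electronic energy above the reactant at its lowest located minimum at ωB97M-V/def2-TZVP//B3LYP-D3(BJ)/def2-SVP in the gas phase lies 9.8 kcal/mol over the calculated value.

Now you can change the kind of energy. Zero-point energy is the vibrational energy that a molecule keeps even at absolute zero. With that term in the count, you have a barrier of 16.6 kcal/mol in electronic energy with zero-point energy above the reactant at its lowest located minimum at ωB97M-V/def2-TZVP//B3LYP-D3(BJ)/def2-SVP in the gas phase. Next comes a barrier of 16.8 kcal/mol in enthalpy above the reactant at its lowest located minimum at ωB97M-V/def2-TZVP//B3LYP-D3(BJ)/def2-SVP in the gas phase. What about free energy? The harmonic treatment gives a barrier of 16.4 kcal/mol in free energy (harmonic, 1 atm) above the reactant at its lowest located minimum at ωB97M-V/def2-TZVP//B3LYP-D3(BJ)/def2-SVP in the gas phase. Moving to the molar standard state, you read a barrier of 16.4 kcal/mol in free energy (harmonic, 1 M) above the reactant at its lowest located minimum at ωB97M-V/def2-TZVP//B3LYP-D3(BJ)/def2-SVP in the gas phase. Treat the low modes after Grimme and you have a barrier of 16.4 kcal/mol in free energy (low modes after Grimme, 1 atm) above the reactant at its lowest located minimum at ωB97M-V/def2-TZVP//B3LYP-D3(BJ)/def2-SVP in the gas phase. In the molar standard state, that treatment gives a barrier of 16.4 kcal/mol in free energy (low modes after Grimme, 1 M) above the reactant at its lowest located minimum at ωB97M-V/def2-TZVP//B3LYP-D3(BJ)/def2-SVP in the gas phase.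

Where does the count begin? So far every barrier has started from the reactant at its lowest located minimum. The minimum at the reactant end of the path is a starting point of its own, and from there you read a barrier of 16.4 kcal/mol in electronic energy above the minimum at the reactant end of the path at ωB97M-V/def2-TZVP//B3LYP-D3(BJ)/def2-SVP in the gas phase.

Where does the step lead? The path ends with a reaction energy of -36.0 kcal/mol in electronic energy between the minima at the two ends of the path at ωB97M-V/def2-TZVP//B3LYP-D3(BJ)/def2-SVP in the gas phase. You also find a reaction energy of -31.5 kcal/mol in electronic energy between the minima at the two ends of the path at B3LYP-D3(BJ)/def2-SVP in the gas phase. The step shows a reaction energy of -33.1 kcal/mol in electronic energy between the separate, relaxed molecules of the two sides at ωB97M-V/def2-TZVP//B3LYP-D3(BJ)/def2-SVP in the gas phase. The blind forecast of -46.0 kcal/mol for the reaction energy in electronic energy between the separate, relaxed molecules of the two sides at ωB97M-V/def2-TZVP//B3LYP-D3(BJ)/def2-SVP in the gas phase lies 12.9 kcal/mol under the calculated value.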